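`[CH2:6]=[N+:9]=[N-:4].c1coc([C:7]#[CH:2])n1>>c1coc([C:7]2=[CH:2][CH2:6][N:9]=[N:4]2)n1`

`[CH2:6]=[N+:9]=[N-:4].Fc1cc(F)cc([C:7]#[CH:2])c1>>Fc1cc(F)cc([C:7]2=[CH:2][CH2:6][N:9]=[N:4]2)c1`

Read from left to right, both reactions drawn here are of one class: each is a 1,3-dipolar cycloaddition of a diazo compound to an alkyne.

The diazo partner is the same in both reactions: diazomethane, a chain of three atoms with the methylene carbon C6 at one end, the central nitrogen N9 in the middle and the terminal nitrogen N4 at the other end. The alkyne core is the same as well: a terminal triple bond, C2-C7, with one hydrogen on C2. In each reaction two bonds form, C6-C2 and N4-C7, so the two ends of the diazomethane chain are joined across the alkyne. No bond breaks outright. C6-N9 drops to a single bond, and C2-C7 goes from triple to double. The one group that changes sits on C7, an atom that gains a bond. In the oxazol-2-yl member that group is an oxazole ring, a five-membered ring with one oxygen and one nitrogen, joined through the carbon between them. In the 3,5-difluorophenyl member it is a benzene ring with a fluorine on each of the two positions meta to C7. Each product is a five-membered ring of C7, C2, C6, N9 and N4, with the group still on C7 and a methylene carbon at C6.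

Every barrier below is an electronic energy in the gas phase; one set of geometries, from B3LYP-D3(BJ)/def2-SVP, serves both levels; the zero of both barriers is the separated molecules; no lower barrier is named where the two lie within 1.0 kcal/mol.

For the oxazol-2-yl member the barrier at B3LYP-D3(BJ)/def2-SVP is 10.7 kcal/mol, for the 3,5-difluorophenyl member it is 11.6 kcal/mol; with 0.9 kcal/mol between the two, the barriers are too close to call.

At B3LYP-D3(BJ)/def2-TZVP the barrier is 12.3 kcal/mol for the oxazol-2-yl member and 13.4 kcal/mol for the 3,5-difluorophenyl member; the gap is 1.1 kcal/mol, and the lower barrier is the oxazol-2-yl member's.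

The barriers move by +1.6 kcal/mol for the oxazol-2-yl member and by +1.8 kcal/mol for the 3,5-difluorophenyl member between B3LYP-D3(BJ)/def2-SVP and B3LYP-D3(BJ)/def2-TZVP; the 3,5-difluorophenyl member's barrier less the oxazol-2-yl member's makes a gap of +0.9 kcal/mol before the change and of +1.1 kcal/mol after, a move of 0.2 kcal/mol.

For the 327 pairs counted in this class, which 313 reactions make up, the median size of a barrier's move is 2.4 kcal/mol, that of a gap's move 0.4 kcal/mol; 1.0 kcal/mol or less holds for eight of ten gaps; among the 226 pairs with a called gap at B3LYP-D3(BJ)/def2-SVP the order is the same at B3LYP-D3(BJ)/def2-TZVP for 201, the other way round for 1 and too close to call for 24; this pair is among those counted.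

Should a further pair of this class come up, what the gap is at B3LYP-D3(BJ)/def2-SVP serves as the estimate at B3LYP-D3(BJ)/def2-TZVP, and 1.0 kcal/mol is what eight of ten keep within; against a gap's 0.4 kcal/mol, a barrier's own median move is 2.4 kcal/mol: twice as much or more; how true either level is lies outside these numbers.

Worked on this pair: a move of 0.2 kcal/mol, within the 1.0 kcal/mol that eight of ten keep; at B3LYP-D3(BJ)/def2-SVP the two are too close to call; at B3LYP-D3(BJ)/def2-TZVP the oxazol-2-yl member has the lower barrier.

How often such an estimate holds was counted on some computed cases of the class; for further cases it may hold less often.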